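As drawn, `C[Si](C)(C)[C@H:2]1[C:1](=O)[CH:3]=[C:9]1CC#N>>C[Si](C)(C)/[CH:2]=[C:9](\CC#N)[CH:3]=[C:1]=O` places a trimethylsilyl group and one hydrogen on C2 and a cyanomethyl group on C9, with C2 and C9 as neighbours in the ring. The reactant is a ketone whose four-membered carbon ring also holds one carbon-carbon double bond. In that ring, C1 carries the carbonyl oxygen and is joined to C2 and C3; C3 bears one hydrogen and is double-bonded to C9, and C9 is bonded to C2. The silicon atom is attached directly to C2, and the carbonyl carbon C1 is the other neighbour of C2 in the ring. C1-C2, the single bond between the carbonyl carbon and the silicon-bearing carbon, breaks, and the ring opens. In the same step C3-C9 drops to a single bond, C1-C3 rises to a double bond and C9-C2 rises to a double bond. The product is an open chain in which C1 stands between C3 and the oxygen, doubly bound to each, and C2 has become the silicon-bearing end of a new carbon-carbon double bond.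

The numbers of 33 reactions of our own computing, each, as drawn, an electrocyclic ring opening of a cyclobutenone to a vinylketene, stand together on a card (a summary in numbers, counted over reactions of one class) of this reaction's class; these reactions all start from a cyclobutenone with one group or two groups at position 4 and a substituted alkyl group at position 2, 3 or 4; where a reaction has more than one path, the card counts the one that forms the new stereogenic double bond in the (E) form. The level is ωB97M-V/def2-TZVP//B3LYP-D3(BJ)/def2-SVP in the gas phase, the energies are electronic, and a barrier counts from the minimum at the reactant end of the path. 28.2 kcal/mol is the card's median barrier, and 26.1 kcal/mol to 30.9 kcal/mol holds eight of ten of its barriers. Tried on its own members, each left out in turn, the median of the others misses the calculated barrier by 1.8 kcal/mol on the mean; 67% of these estimates lie within two kcal/mol. Without this reaction in the count the card's median, its estimate, is 28.3 kcal/mol. For this reaction the calculation gives a barrier of 28.1 kcal/mol. Against the card's middle eight tenths this barrier lies inside the span. By 0.2 kcal/mol the estimate is too high: a miss smaller than the card's mean error, 1.8 kcal/mol. At the saddle point, C1-C2 measures 2.08 Å to 2.17 Å in eight of ten of the card's reactions, 2.13 Å by the card's estimate and 2.14 Å in the calculation.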